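Trust nothing yet; read the atoms. At the reactant end of the path the drawing shows two partners, the one `COC(=O)N=[N+]=[N-]` and the other `C/C=C\C(OC)OC`, and the whole step runs `COC(=O)[N:4]=[N+:2]=[N-:6].COC(OC)/[CH:7]=[CH:8]\C>>COC(=O)[N:4]1[N:2]=[N:6][C@@H:8](C)[C@H:7]1C(OC)OC`.

The step drawn here, read from left to right, is a 1,3-dipolar cycloaddition of an azide to an alkene.

The azide partner holds a chain of three nitrogens, N4, N2 and N6, and N4 carries the ester group. N2 bears the formal positive charge and N6 the formal negative one. In the alkene partner C7 and C8 share the double bond; C7 carries a carbon with two methoxy groups, C8 carries a methyl group, and each holds one hydrogen. The drawing demands two new bonds: N4-C7 forms and N6-C8 forms. The two ends of the chain take these bonds; N2, in the middle, takes none. C7-C8 drops to a single bond, and N4-N2 drops to a single bond. N2 and N6 stay joined, so the three nitrogens and the two carbons close a ring of five atoms in the drawn product. C7 and C8 are drawn there as stereocentres, C7 with its two methoxy groups on the side carbon and C8 with its methyl group.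

How high the step stands and where its highest point lies are open, and only the calculation can speak to them. From here on, unless the sentence names something else, read every energy as electronic energy at B3LYP-D3(BJ)/def2-SVP in the gas phase and every barrier as measured from the complex of the two partners. Throughout, charges are IAO charges and bond orders are Wiberg bond orders in the IAO basis.

Take the two pairs of atoms that the new bonds join. How far apart do N4 and C7 stand at the opening of the stretch in which the bonds change, how far N6 and C8, and what energy does that point carry?
1% into the stretch of the path in which the bonds change, the electronic energy at B3LYP-D3(BJ)/def2-SVP in the gas phase stands at 11.8 kcal/mol above the complex of the two partners; N4-C7 is 2.53 Å long (bond order 0.05), N6-C8 is 2.62 Å long (0.05).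

Keep N4, C7, N6 and C8 in view. Where does the transition state lie?
The transition state comes at 45% of the stretch of the path in which the bonds change.

And how far have the bond changes come there?
Judged by how far the bond changes have come at the transition state, 36% on average (under 40% early, over 60% late), the transition state is early; the per cent of the stretch says where it lies on the way, which is another measure.

How high is that saddle?
The calculation offers a barrier that comes to 20.7 kcal/mol above the complex of the two partners, in electronic energy at B3LYP-D3(BJ)/def2-SVP in the gas phase. Beside it stands a barrier that comes to 25.1 kcal/mol above the complex of the two partners, in electronic energy at ωB97M-V/def2-TZVP//B3LYP-D3(BJ)/def2-SVP in the gas phase. The path runs in one stage.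

Look again at N4-C7 and N6-C8. On the far side of the saddle, what lengths do they have?
73% into the stretch of the path in which the bonds change, the electronic energy at B3LYP-D3(BJ)/def2-SVP in the gas phase stands at 12.2 kcal/mol above the complex of the two partners; N4-C7 is 1.93 Å long (bond order 0.62), N6-C8 is 1.74 Å long (0.76).

The path goes on beyond the point at 73% of that stretch: the energy there is still 30.7 kcal/mol above the minimum at the product end of the path. The calculation finds a -18.5 kcal/mol reaction energy between the minima at the two ends of the path, in electronic energy at B3LYP-D3(BJ)/def2-SVP in the gas phase.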